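Let us draw the ring in which the bonds change: at the saddle point the reacting atoms form a ring of five. We get there from `N[C:9](=[O:6])[N:7]1[CH2:8][CH2:4]1`, where the three-membered ring of N7, C8 and C4 hangs on the carbonyl carbon C9, and C9 carries O6 and an amino group. The product is `N[C:9]1=[N+:7]([CH2-:4])[CH2:8][O:6]1`. We read the changes off the two drawings. O6-C8 forms, and with it a five-membered ring of C9, N7, C8 and O6 does not quite close, so we count again: C9, N7, C8, O6 make a ring of four atoms in the product. C8-C4 breaks, which opens the small ring and leaves C4 as a methylene end on N7 with a formal negative charge, while N7 takes the formal positive charge. C9-O6 drops to a single bond, and C9-N7 rises to a double bond.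

One convention goes on the board as we turn to energies: the level is B3LYP-D3(BJ)/def2-SVP in the gas phase and the energies are given in electronic energy, unless something else is named; a barrier is counted from the minimum at the reactant end of the path. The saddle point and the minima on both sides keep the structures found there, and two other levels are evaluated on them.

What do we want to know? How does the barrier respond when we change the level? And which way does each change go?

We take the shifts one level at a time. In electronic energy in the gas phase, the change from B3LYP-D3(BJ)/def2-SVP to M06-2X/def2-TZVP//B3LYP-D3(BJ)/def2-SVP raises the barrier, counted from the minimum at the reactant end of the path, by 4.3 kcal/mol. Next, in electronic energy in the gas phase, the change from B3LYP-D3(BJ)/def2-SVP to ωB97M-V/def2-TZVP//B3LYP-D3(BJ)/def2-SVP raises the barrier, counted from the minimum at the reactant end of the path, by 1.4 kcal/mol.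

Now the barriers themselves, in the same order of levels. The calculation gives, for the geometry's own level, a barrier in electronic energy above the minimum at the reactant end of the path at B3LYP-D3(BJ)/def2-SVP in the gas phase that comes to 83.3 kcal/mol. Then it gives a barrier in electronic energy above the minimum at the reactant end of the path at M06-2X/def2-TZVP//B3LYP-D3(BJ)/def2-SVP in the gas phase that comes to 87.6 kcal/mol. For the remaining level the calculation gives a barrier in electronic energy above the minimum at the reactant end of the path at ωB97M-V/def2-TZVP//B3LYP-D3(BJ)/def2-SVP in the gas phase that comes to 84.7 kcal/mol.

The reaction energies get a paragraph of their own. Between the two ends the calculation gives a reaction energy of 69.3 kcal/mol in electronic energy between the minima at the two ends of the path at B3LYP-D3(BJ)/def2-SVP in the gas phase. We then find a reaction energy of 75.4 kcal/mol in electronic energy between the minima at the two ends of the path at M06-2X/def2-TZVP//B3LYP-D3(BJ)/def2-SVP in the gas phase. The remaining level gives a reaction energy of 75.7 kcal/mol in electronic energy between the minima at the two ends of the path at ωB97M-V/def2-TZVP//B3LYP-D3(BJ)/def2-SVP in the gas phase.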